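Which orientation of the cycloaddition between `COC(=O)N=[N+]=[N-]` and `C#CCCOC` has the lower barrier, and how far apart do the two paths lie?

In `COC(=O)[N:3]=[N+:7]=[N-:9]` the azide chain runs N3, N7, N9. N3 carries the ester group through its carbonyl carbon, and N9 is the terminal nitrogen, bonded to N7 alone. In `COCC[C:8]#[CH:1]` C1 is the terminal alkyne carbon with its one hydrogen, and C8 carries a two-carbon chain that ends in a methoxy group.

Two new bonds must form to close a ring, and the azide can line up with the alkyne in two ways. On the path named substituted carbon at terminal nitrogen, drawn as `COC(=O)[N:3]=[N+:7]=[N-:9].COCC[C:8]#[CH:1]>>COCC[c:8]1[n:9][n:7][n:3](C(=O)OC)[cH:1]1`, N3-C1 and N9-C8 form. On the path named substituted carbon at substituted nitrogen, drawn as `COC(=O)[N:3]=[N+:7]=[N-:9].COCC[C:8]#[CH:1]>>COCC[c:8]1[n:3](C(=O)OC)[n:7][n:9][cH:1]1`, N3-C8 and N9-C1 form. The products are `COCC[c:8]1[cH:1][n:3](C(=O)OC)[n:7][n:9]1` and `COCC[c:8]1[cH:1][n:9][n:7][n:3]1C(=O)OC`, in that order, and each holds a five-membered ring of three nitrogens and two carbons. On the path with C8 at N3 the ester-bearing nitrogen and the chain-bearing carbon become directly bonded; on the other path C1 stands between them.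

From the structures alone, the forecaster reasoned that the ester group would make the azide the electron-poor partner and the alkyne the mildly electron-rich one. It mistakenly reasoned that the acceptor orbital of the azide would be concentrated on N3, though in an azide that orbital is larger on the terminal nitrogen, N9; it placed the donor orbital of the alkyne on C1, and so concluded that N3 should bond to C1. The forecaster expected repulsion between the ester group and the chain on the path with C8 at N3, where the two would stand side by side. On that mistaken view of the azide, the forecaster argued that the ester group would reach N9 too feebly to reverse this preference. The forecaster expected that the path with the substituted carbon at terminal nitrogen would have the lower barrier. The forecaster judged that both effects would be slight, and it guessed a figure for the gap.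

The setting, unless another is named: electronic energy, ωB97M-V/def2-TZVP//B3LYP-D3(BJ)/def2-SVP, the gas phase, with a barrier measured from the separated molecules. The blind forecast that the substituted carbon at terminal nitrogen path would have the lower barrier does not hold: the barrier in electronic energy above the separated molecules at ωB97M-V/def2-TZVP//B3LYP-D3(BJ)/def2-SVP in the gas phase on the substituted carbon at substituted nitrogen path, 19.8 kcal/mol, is lower than that on the substituted carbon at terminal nitrogen path, 23.7 kcal/mol. On the size of the gap, the blind forecast of 1.5 kcal/mol for the gap by which the substituted carbon at terminal nitrogen path would lie below the other, both barriers taken in electronic energy above the separated molecules at ωB97M-V/def2-TZVP//B3LYP-D3(BJ)/def2-SVP in the gas phase, came out 5.4 kcal/mol too large. Put side by side, the barrier in electronic energy above the separated molecules at ωB97M-V/def2-TZVP//B3LYP-D3(BJ)/def2-SVP in the gas phase of the substituted carbon at terminal nitrogen path lies 3.9 kcal/mol above that of the substituted carbon at substituted nitrogen path. The substituted carbon at substituted nitrogen path is favoured over the substituted carbon at terminal nitrogen path, of the paths computed.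

Two questions remain about the transition states themselves: how far the forming bonds have come, and where the charge sits on the reacting atoms. The bond orders are of Wiberg's kind, in the IAO basis and the charges are IAO charges, at B3LYP-D3(BJ)/def2-SVP. The transition state is early in both paths. How far have the two forming bonds come? The mean share of their change in bond order that the two forming bonds have made at the transition state of the substituted carbon at substituted nitrogen path, 23%, and that at the transition state of the substituted carbon at terminal nitrogen path, 23%, are about the same.

The pairing of the two forming bonds comes next, and here the synchronicity at the transition state of the substituted carbon at terminal nitrogen path, 0.98, is larger than that at the transition state of the substituted carbon at substituted nitrogen path, 0.84. On the path that joins C8 to N9, at the transition state of the substituted carbon at terminal nitrogen path, N9-C8 and N3-C1 are about equally far along.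

Now the charges, beginning with the nitrogen that bears the ester group. At that atom, the charge on N3 at the transition state of the substituted carbon at terminal nitrogen path, -0.21 e, is more positive than that at the transition state of the substituted carbon at substituted nitrogen path, -0.24 e. The other end of the azide chain shows a charge of -0.10 e on N9 at the transition state of the substituted carbon at substituted nitrogen path, beside a charge of -0.12 e on N9 at the transition state of the substituted carbon at terminal nitrogen path. The two alkyne carbons carry a charge of 0.04 e on C8 at the transition state of the substituted carbon at substituted nitrogen path and a charge of -0.23 e on C1. On the other path the same two carbons carry a charge of -0.04 e on C8 at the transition state of the substituted carbon at terminal nitrogen path and a charge of -0.18 e on C1.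

The two products can be set side by side as well, and for them the reaction energy in electronic energy between the separate, relaxed molecules of the two sides at ωB97M-V/def2-TZVP//B3LYP-D3(BJ)/def2-SVP in the gas phase on the substituted carbon at terminal nitrogen path, -68.1 kcal/mol, is lower than that on the substituted carbon at substituted nitrogen path, -66.5 kcal/mol. For a second reading of the two barriers, the barrier in electronic energy above the separated molecules at B3LYP-D3(BJ)/def2-SVP in the gas phase on the substituted carbon at substituted nitrogen path, 12.1 kcal/mol, is lower than that on the substituted carbon at terminal nitrogen path, 16.6 kcal/mol.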